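Notes to self on the boat path of this rearrangement. The forecaster thought of one thing on seeing `[CH2:1]=[C:2](C)[O:9][CH2:3]/[CH:6]=[CH:5]/c1ccccn1` next to `[CH2:3]=[CH:6][C@H:5]([CH2:1][C:2](C)=[O:9])c1ccccn1`: a shift in which a carbon-oxygen bond is traded for a carbon-carbon bond around six atoms. The drawing says what has to happen. O9-C3 breaks. C1-C5 forms. C2-O9 rises to a double bond, which gives the methyl ketone, and C3-C6 rises to a double bond, which gives the terminal vinyl group. C1-C2 drops to a single bond, and C6-C5 drops to a single bond. C5 carries the pyridyl ring and ends up as a saturated stereocentre. C2 carries the methyl group.

How the forecaster got to its guesses. The forecaster reasoned that the methyl group on C2 would feed electron density into the oxygen end and would take something off the barrier. It reasoned that the pyridyl ring would give up its conjugation with the C6-C5 double bond on the way to the product, and that this should add something back. The forecaster argued that a boat arrangement should lie above the chair arrangement of the same six atoms. The barrier guess was a chair estimate with that boat penalty expected on top. On geometry, the forecaster thought an aryl group on C5 would stabilise positive or radical character there, and that this should push the forming carbon-carbon contact out to a long distance. The breaking carbon-oxygen bond was expected to be stretched as well, though to a shorter distance than the forming contact. The forecaster judged that bond breaking would run somewhat further than bond forming, but that the structure as a whole should sit midway between reactant and product.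

Now the calculation, geometry to begin with. The reacting atoms form a ring of six atoms at the saddle point, in the boat shape, and the vibrational analysis shows a single imaginary frequency of 383i cm-1. The oxygen side starts from O9-C3 measuring 1.42 Å at the reactant end of the path. At the saddle point the optimised structure has O9-C3 measuring 2.00 Å at the transition state. The forecast of 1.95 Å for O9-C3 came out 0.05 Å too short, which counts as a hit. On the carbon side the computed structure has C1-C5 measuring 2.45 Å, on its way to C1-C5 measuring 1.55 Å at the product end of the path. For that distance, the blind forecast of 2.35 Å for C1-C5 at the transition state came out 0.10 Å too short, which counts as a hit.

Next question: how far has each bond come electronically? A convention note for later: charges are IAO charges and bond orders are Wiberg bond orders in the IAO basis, at B3LYP-D3(BJ)/def2-SVP. The breaking and forming bonds appear as O9-C3 with a bond order of 0.37 at the transition state and C1-C5 with a bond order of 0.27. The four bonds that only change their order appear as C2-O9 with a bond order of 1.39 and C3-C6 with a bond order of 1.44, then C1-C2 with a bond order of 1.47 and C6-C5 with a bond order of 1.45. In terms of progress, O9-C3 stands at 61% of its change in bond order, and C1-C5 stands at 27% of its change in bond order. As an overall figure, the two forming and breaking bonds have made 44% of their change in bond order on average. Where the saddle point sits on the path: the blind forecast that the transition state would be central holds: the saddle point is central.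

Charges, noted in pairs for the same atom. The oxygen goes from O9 with a charge of -0.34 e at the reactant end of the path to O9 with a charge of -0.44 e at the transition state. The carbon it leaves goes from C3 with a charge of -0.04 e at the reactant end of the path to C3 with a charge of -0.13 e at the transition state.

What about the sequence along the whole path? The path has a single stage, and along the path O9-C3 changes before C1-C5.

Energies at the end. Convention: what follows is electronic energy at ωB97M-V/def2-TZVP on geometries from B3LYP-D3(BJ)/def2-SVP in the gas phase wherever nothing else is named, with each barrier counted from the minimum at the reactant end of the path. The two minima are linked by a reaction energy of -14.8 kcal/mol in electronic energy between the minima at the two ends of the path at ωB97M-V/def2-TZVP//B3LYP-D3(BJ)/def2-SVP in the gas phase. The climb over the boat saddle point is a barrier in electronic energy above the minimum at the reactant end of the path at ωB97M-V/def2-TZVP//B3LYP-D3(BJ)/def2-SVP in the gas phase that comes to 34.8 kcal/mol. The blind forecast of 33.0 kcal/mol for the barrier in electronic energy above the minimum at the reactant end of the path at ωB97M-V/def2-TZVP//B3LYP-D3(BJ)/def2-SVP in the gas phase came out 1.8 kcal/mol too low, which counts as a hit.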